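Notes to self on the amino shift in `[H]/[C-:5]=[C:2]([NH2:1])/[N+:4](C)=[CH:3]\C`. Start with what sits where. C2 is the hub: it carries the amino nitrogen N1, it is double-bonded to C5, and it is single-bonded to N4. C5 bears one hydrogen and the formal negative charge. N4 bears the formal positive charge, a methyl group, and a double bond to C3. C3 has one hydrogen and a methyl group. So the charged atoms C5 and N4 are separated only by C2, and N1 and C3 are three bonds away from each other through C2 and N4.

The product is `C[CH:3]([NH2:1])[N:4](C)[C:2]#[CH:5]`. Reading the two drawings side by side: N1-C2 breaks and C3-N1 forms, so the amino group leaves C2 and ends up on C3. C3-N4 drops to a single bond. C2-C5 is drawn as a double bond at the start and as a triple bond at the end, giving a terminal alkyne on N4. Both formal charges are gone in the product. One bond forms, one bond breaks, all in the same step.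

Questions to carry forward. How high is the saddle point for moving the amino group across? How does that number look when the same structures are evaluated at the other levels? What does the dispersion term contribute?

Convention before any energy: energies are given in electronic energy at B3LYP-D3(BJ)/def2-SVP in the gas phase, unless something else is named, and a barrier is counted from the minimum at the reactant end of the path. The saddle point and the minima on both sides were optimised at B3LYP-D3(BJ)/def2-SVP; the other levels are single points on those geometries.

For the geometry's own level, the calculation finds a barrier of 31.5 kcal/mol in electronic energy above the minimum at the reactant end of the path at B3LYP-D3(BJ)/def2-SVP in the gas phase. The accompanying energy change is a reaction energy in electronic energy between the minima at the two ends of the path at B3LYP-D3(BJ)/def2-SVP in the gas phase that comes to -35.4 kcal/mol.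

Next, the same functional with the dispersion term taken off. Here the step has a barrier of 31.3 kcal/mol in electronic energy above the minimum at the reactant end of the path at B3LYP/def2-SVP//B3LYP-D3(BJ)/def2-SVP in the gas phase. Across the step comes a reaction energy in electronic energy between the minima at the two ends of the path at B3LYP/def2-SVP//B3LYP-D3(BJ)/def2-SVP in the gas phase that comes to -35.9 kcal/mol. On the dispersion part itself, at B3LYP-D3(BJ)/def2-SVP, in electronic energy, the D3(BJ) dispersion term moves the barrier, counted from the minimum at the reactant end of the path, by 0.2 kcal/mol, which counts as about the same.

Then the remaining level, with the other functional and the other basis set. The computed result is a barrier of 31.5 kcal/mol in electronic energy above the minimum at the reactant end of the path at ωB97M-V/def2-TZVP//B3LYP-D3(BJ)/def2-SVP in the gas phase. Between the end points there is a reaction energy in electronic energy between the minima at the two ends of the path at ωB97M-V/def2-TZVP//B3LYP-D3(BJ)/def2-SVP in the gas phase that comes to -39.7 kcal/mol. For the barrier's shift, set against B3LYP-D3(BJ)/def2-SVP, ωB97M-V/def2-TZVP//B3LYP-D3(BJ)/def2-SVP moves the barrier, counted from the minimum at the reactant end of the path, by 0.0 kcal/mol, which counts as about the same, both in electronic energy in the gas phase.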